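`c1cncc(/[CH:7]=[CH:4]/COC/[CH:1]=[CH:9]/[CH:6]=[CH2:3])c1`

How high is the barrier of this step, when one saddle point seems to come with so many numbers?

Let us start with the drawing. A pyridine ring sits on C7, and C7 is double-bonded to C4. C4 carries a tether of a methylene, an oxygen and a methylene, and that tether ends on C1. C1 opens a chain of two conjugated double bonds, C1, C9, C6 and C3, with C3 as a methylene end. Here is the step as drawn: `c1cncc(/[CH:7]=[CH:4]/COC/[CH:1]=[CH:9]/[CH:6]=[CH2:3])c1>>c1cncc([C@@H:7]2[CH2:3][CH:6]=[CH:9][C@@H:1]3COC[C@H:4]32)c1`. The step drawn here, read from left to right, is an intramolecular Diels-Alder reaction.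

Reading across the arrow, C3-C7 and C1-C4 are new bonds. C6-C9 rises to a double bond, while C3-C6, C9-C1 and C7-C4 each drop to a single bond. The product has a six-membered carbon ring fused to a five-membered ring that holds the oxygen. The saddle point of this path has a trans ring fusion.

What would one guess from the structures alone? The forecaster reasoned that the barrier would be set by the conjugation lost in both partners and by the cost of aligning the short tether. It thought the pyridyl group would raise the barrier slightly, since its conjugation would have to be partly given up. One would expect no strong electronic push from the unactivated diene. The forecaster expected energy to be released, since two pi bonds would become two sigma bonds. It reasoned that the new ring and the lost aryl conjugation would take a little of that back.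

Now for the numbers. What follows is electronic energy at ωB97M-V/def2-TZVP on geometries from B3LYP-D3(BJ)/def2-SVP in the gas phase, with each barrier counted from the reactant at its lowest located minimum, wherever nothing else is named. The calculation arrives at a 26.6 kcal/mol barrier at ωB97M-V/def2-TZVP//B3LYP-D3(BJ)/def2-SVP in the gas phase, in electronic energy, above the reactant at its lowest located minimum. The blind forecast of 26.5 kcal/mol for the barrier in electronic energy above the reactant at its lowest located minimum at ωB97M-V/def2-TZVP//B3LYP-D3(BJ)/def2-SVP in the gas phase proved 0.1 kcal/mol too low, which counts as a hit.

Now walk through the kinds of energy. With the zero-point term we have a 27.3 kcal/mol barrier at ωB97M-V/def2-TZVP//B3LYP-D3(BJ)/def2-SVP in the gas phase, in electronic energy with zero-point energy, above the reactant at its lowest located minimum. Enthalpy comes next, with a 26.1 kcal/mol barrier at ωB97M-V/def2-TZVP//B3LYP-D3(BJ)/def2-SVP in the gas phase, in enthalpy, above the reactant at its lowest located minimum.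

The free energy of activation is the gap in free energy between the saddle point and the reactant, the quantity that transition-state theory ties to the rate constant. The harmonic treatment gives a 30.4 kcal/mol barrier at ωB97M-V/def2-TZVP//B3LYP-D3(BJ)/def2-SVP in the gas phase, in free energy (harmonic, 1 atm), above the reactant at its lowest located minimum. Low modes after Grimme bring a 29.4 kcal/mol barrier at ωB97M-V/def2-TZVP//B3LYP-D3(BJ)/def2-SVP in the gas phase, in free energy (low modes after Grimme, 1 atm), above the reactant at its lowest located minimum. The other standard state gives a 30.4 kcal/mol barrier at ωB97M-V/def2-TZVP//B3LYP-D3(BJ)/def2-SVP in the gas phase, in free energy (harmonic, 1 M), above the reactant at its lowest located minimum. With both changes in place, the value is a 29.4 kcal/mol barrier at ωB97M-V/def2-TZVP//B3LYP-D3(BJ)/def2-SVP in the gas phase, in free energy (low modes after Grimme, 1 M), above the reactant at its lowest located minimum.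

Now hold the geometries and change the level of theory. One set of structures, the saddle point and the minima on both sides as optimised at B3LYP-D3(BJ)/def2-SVP, gives a barrier in electronic energy above the reactant at its lowest located minimum in the gas phase of 22.9 kcal/mol at B3LYP-D3(BJ)/def2-SVP, 26.8 kcal/mol at M06-2X/def2-TZVP, 27.5 kcal/mol at ωB97X-D/def2-TZVP and 26.6 kcal/mol at ωB97M-V/def2-TZVP. Set against B3LYP-D3(BJ)/def2-SVP, M06-2X/def2-TZVP//B3LYP-D3(BJ)/def2-SVP raises the barrier, counted from the reactant at its lowest located minimum, by 3.9 kcal/mol; both barriers are in electronic energy in the gas phase. Set against B3LYP-D3(BJ)/def2-SVP, ωB97X-D/def2-TZVP//B3LYP-D3(BJ)/def2-SVP raises the barrier, counted from the reactant at its lowest located minimum, by 4.6 kcal/mol; both barriers are in electronic energy in the gas phase.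

Last, where does the step lead? The path ends at a reaction energy of -38.1 kcal/mol at ωB97M-V/def2-TZVP//B3LYP-D3(BJ)/def2-SVP in the gas phase, in electronic energy, between the minima at the two ends of the path. The same path also shows a reaction energy of -32.6 kcal/mol at B3LYP-D3(BJ)/def2-SVP in the gas phase, in electronic energy, between the minima at the two ends of the path. The step itself has a reaction energy of -34.4 kcal/mol at ωB97M-V/def2-TZVP//B3LYP-D3(BJ)/def2-SVP in the gas phase, in electronic energy, between the reactant and the product, each at its lowest located minimum. The blind forecast of -37.0 kcal/mol for the reaction energy in electronic energy between the reactant and the product, each at its lowest located minimum at ωB97M-V/def2-TZVP//B3LYP-D3(BJ)/def2-SVP in the gas phase proved 2.6 kcal/mol too low.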